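The bonds to make stand in the drawing `O=C(C(F)(F)F)[C:2]#[N+:8][S-:9].COC[C:6](c1ncco1)=[O:3]>>COC[C@:6]1(c2ncco2)[C:2](C(=O)C(F)(F)F)=[N:8][S:9][O:3]1`: C2-C6 forms and S9-O3 forms. No bond breaks as drawn. C6-O3 drops to a single bond, and C2-N8, drawn triple on the left, is drawn double on the right. On the left N8 bears a formal positive charge and S9 a formal negative one; on the right both are neutral. C6 keeps its methoxymethyl group and its oxazole ring, and C2 keeps the trifluoroacetyl group. The product carries a five-membered ring, closed through two carbons, a nitrogen, a sulfur and an oxygen.

What kind of step is this?

The step drawn here, read from left to right, is a 1,3-dipolar cycloaddition of a nitrile sulfide to a carbonyl group. This way round is one of two ways in which these two partners could add; calculation alone does not settle which way such partners take in an experiment.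

How high is its barrier? And how far does that number move with the starting point of the count, with the method and with the medium? For a first number, the level is ωB97M-V/def2-TZVP//B3LYP-D3(BJ)/def2-SVP in the gas phase, the energies are given in electronic energy and a barrier is counted from the separated molecules, unless something else is named. On that footing the step has a barrier of 10.6 kcal/mol above the separated molecules, in electronic energy at ωB97M-V/def2-TZVP//B3LYP-D3(BJ)/def2-SVP in the gas phase.

From where is the climb counted? The two partners can start apart, or from the complex that they form. For the same saddle point, the second count gives a barrier of 18.8 kcal/mol above the complex of the two partners, in electronic energy at ωB97M-V/def2-TZVP//B3LYP-D3(BJ)/def2-SVP in the gas phase.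

How far apart do the two zeros lie on the structures as optimised?

Counted from the complex of the two partners the barrier in electronic energy at B3LYP-D3(BJ)/def2-SVP in the gas phase is 12.1 kcal/mol higher than counted from the separated molecules. One caution: in a basis of this size each partner borrows the other's basis functions once the two are close, which lowers the complex and the transition state by a few kcal/mol against the separated molecules (basis-set superposition).

What becomes of the barrier when the geometries stay and the method changes? Level after level on the same structures (the saddle point and the minima on both sides, from B3LYP-D3(BJ)/def2-SVP), the barrier in electronic energy above the separated molecules in the gas phase reads 8.4 kcal/mol at B3LYP-D3(BJ)/def2-SVP, 14.4 kcal/mol at B3LYP-D3(BJ)/def2-TZVP, 11.2 kcal/mol at M06-2X/6-31G(d), 15.0 kcal/mol at M06-2X/def2-TZVP and 10.6 kcal/mol at ωB97M-V/def2-TZVP.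

What does each change amount to, taken on its own? In the first comparison, set against B3LYP-D3(BJ)/def2-SVP, B3LYP-D3(BJ)/def2-TZVP//B3LYP-D3(BJ)/def2-SVP raises the barrier, counted from the separated molecules, by 6.0 kcal/mol; both barriers are in electronic energy in the gas phase. In the second, set against B3LYP-D3(BJ)/def2-SVP, M06-2X/6-31G(d)//B3LYP-D3(BJ)/def2-SVP raises the barrier, counted from the separated molecules, by 2.8 kcal/mol; both barriers are in electronic energy in the gas phase. In the third, set against B3LYP-D3(BJ)/def2-SVP, M06-2X/def2-TZVP//B3LYP-D3(BJ)/def2-SVP raises the barrier, counted from the separated molecules, by 6.6 kcal/mol; both barriers are in electronic energy in the gas phase.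

What does a surrounding medium do? For one solvent, at B3LYP-D3(BJ)/def2-SVP, in electronic energy, a conductor-like polarizable continuum model of acetonitrile in place of the gas phase raises the barrier, counted from the separated molecules, by 3.9 kcal/mol, and at B3LYP-D3(BJ)/def2-SVP, in electronic energy, the SMD (solvation model based on density) continuum model of acetonitrile in place of the gas phase raises the barrier, counted from the separated molecules, by 4.5 kcal/mol. For the other solvent, at B3LYP-D3(BJ)/def2-SVP, in electronic energy, a conductor-like polarizable continuum model of toluene in place of the gas phase raises the barrier, counted from the separated molecules, by 2.2 kcal/mol, and at B3LYP-D3(BJ)/def2-SVP, in electronic energy, the SMD (solvation model based on density) continuum model of toluene in place of the gas phase raises the barrier, counted from the separated molecules, by 3.1 kcal/mol.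

Where does the step lead, once the ring has closed?

The path ends with a reaction energy that comes to -24.7 kcal/mol between the minima at the two ends of the path, in electronic energy at ωB97M-V/def2-TZVP//B3LYP-D3(BJ)/def2-SVP in the gas phase. It also has a reaction energy that comes to -7.8 kcal/mol between the minima at the two ends of the path, in electronic energy at B3LYP-D3(BJ)/def2-SVP in the gas phase.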